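The bonds to be made and broken are read off the reaction as drawn: `Cl[C:5]#[N+:2][O-:9].CO[C@H](C)[CH:8]=[O:7]>>CO[C@H](C)[C@H:8]1[O:9][N:2]=[C:5](Cl)[O:7]1`. As drawn, from left to right, this step is a 1,3-dipolar cycloaddition of a nitrile oxide to a carbonyl group. Two bonds have to be made, C5-O7 and O9-C8, and every atom of both molecules stands in the one product. One molecule is the nitrile oxide `[O-:9][N+:2]#[C:5]Cl`, a chain of the three atoms C5, N2 and O9 with a chlorine atom on its carbon end. In this chain C5 carries a triple bond to N2, N2 bears a formal positive charge, and O9 bears a formal negative charge and a single bond to N2. The other molecule is the aldehyde `CO[C@H](C)[CH:8]=[O:7]`. Its carbonyl carbon C8 bears one hydrogen and a double bond to O7. The carbon attached to C8 is a stereocentre that bears a methoxy group, a methyl group and a hydrogen, and as drawn all of its bonds stay in place. The two ends of the nitrile oxide pair with the two atoms of the carbonyl group crosswise by element: the carbon end C5 bonds to the carbonyl oxygen O7, and the oxygen end O9 bonds to the carbonyl carbon C8. In the same step C5-N2 drops from a triple to a double bond, and O7-C8 drops to a single bond. The product `CO[C@H](C)[C@H:8]1[O:9][N:2]=[C:5](Cl)[O:7]1` is neutral at every atom and has a new ring through C8, O9, N2, C5 and O7. In it C5 bears the chlorine atom, and C8, now a stereocentre as drawn, bears two ring oxygens, its hydrogen and the methoxyethyl side chain.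

Counted from the separated molecules; in this class two molecules meet at the saddle point; all at B3LYP-D3(BJ)/def2-SVP in the gas phase, the geometries and harmonic frequencies too. The energy that vibrations keep at absolute zero, the zero-point energy, differs between starting point and saddle point: that difference is added. The barrier goes from 6.1 kcal/mol in electronic energy to 7.4 kcal/mol with zero-point energy: by +1.3 kcal/mol. In the 47 reactions counted for this class the median correction is +1.0 kcal/mol, four in five from +0.7 kcal/mol to +1.7 kcal/mol. Adding 1.0 kcal/mol to the electronic barrier of each of these reactions gave the one with zero-point energy to within 0.7 kcal/mol in at least four cases in five: the margin to keep. Here: 6.1 kcal/mol plus 1.0 kcal/mol makes 7.1 kcal/mol, against 7.4 kcal/mol computed: 0.3 kcal/mol apart, inside the margin.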